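I start with what is drawn. The reactant is `C/N=C(\N)C=O`, with labels `O=C/[C:8](=[N:7]/[CH3:3])[NH2:9]`. C8 sits in the middle. It carries three things: an aldehyde group, the amino nitrogen N9, and a double bond to N7. N7 bears the methyl carbon C3. H3 is one of the hydrogens on C3. H9 is one of the hydrogens on N9.

Now the products: `[H]/[N:9]=[C:8](\C=O)[N:7]=[CH2:3]` and `[H][H]`. I list the changes. C3-H3 breaks. N9-H9 breaks. H3-H9 forms. C3-N7 rises to a double bond. N7-C8 drops to a single bond. C8-N9 rises to a double bond. The aldehyde group is drawn the same on both sides. The reacting atoms H3, C3, N7, C8, N9 and H9 close a ring of six atoms at the transition state.

What would one expect from this alone? The forecaster pictured a cyclic shift of electrons around that ring, and it expected a single transition state with no stop on the way. The forecaster reasoned that H9 on nitrogen is protic, while H3 would have to leave carbon with hydride-like character. It expected the polar bond to nitrogen to loosen first, since nitrogen should tolerate some negative charge. The forecaster thought that the bond from carbon to hydrogen would hold on longer, so that the new bond between the two hydrogens would be made only afterwards. The forecaster argued that two strong single bonds would be traded for one bond between hydrogens and one pi bond, so the saddle point should lie late. It also expected a costly step, since hydrogen was thought to have no lone pairs to ease the reorganisation.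

Now I walk the path. I fix my conventions before anything else: what follows is electronic energy at B3LYP-D3(BJ)/def2-SVP in the gas phase wherever nothing else is named, with each barrier counted from the minimum at the reactant end of the path. One more: by bond order is meant the Wiberg bond order in the IAO basis, by charge the IAO charge.

I look at the three bonds to hydrogen on the way up: at 27% of the stretch of the path in which the bonds change the electronic energy at B3LYP-D3(BJ)/def2-SVP in the gas phase is 50.7 kcal/mol above the minimum at the reactant end of the path, with H3-H9 at 1.12 Å (bond order 0.25), C3-H3 at 1.55 Å (0.58), N9-H9 at 1.26 Å (0.63).

Where is the top? In the calculation the transition state comes at 48% of the stretch of the path in which the bonds change. On its position: the blind forecast that the transition state would be late holds: judged by how far the bond changes have come, the transition state is late.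

How high is it? The path's own summit is a barrier of 60.8 kcal/mol in electronic energy above the minimum at the reactant end of the path at B3LYP-D3(BJ)/def2-SVP in the gas phase. A single-point energy on the same geometry yields a barrier of 66.4 kcal/mol in electronic energy above the minimum at the reactant end of the path at ωB97M-V/def2-TZVP//B3LYP-D3(BJ)/def2-SVP in the gas phase. As for the height, the blind forecast of 72.0 kcal/mol for the barrier in electronic energy above the minimum at the reactant end of the path at B3LYP-D3(BJ)/def2-SVP in the gas phase was 11.2 kcal/mol too high.

Next I ask about the sequence of the three bonds to hydrogen. I take them one by one. C3-H3 is half changed at 33% of the stretch of the path in which the bonds change. N9-H9 is half changed at 37% of that stretch. H3-H9 is half changed at 41% of that stretch. Turning to the sequence: the blind forecast that N9-H9 would change before H3-H9 along the path stays open: the calculation does not settle it.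

Is there any stop between the two ends? The forecast that the path would run in one stage holds: the path runs in one stage.

I finish at the product end and look at how the dihydrogen stands against C3 and N9 there: at 98% of the stretch of the path in which the bonds change the electronic energy at B3LYP-D3(BJ)/def2-SVP in the gas phase is 50.6 kcal/mol above the minimum at the reactant end of the path, with H3-H9 at 0.79 Å (bond order 0.91), C3-H3 at 2.35 Å (0.03), N9-H9 at 1.96 Å (0.07).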